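In `N[C:7](=O)[C:4](=O)C/[CH:6]=[CH:5]\N>>N[C:7](=O)[CH:5](N)[CH:6]1C[C:4]1=O` the bonds to make are C7-C5 and C4-C6, and the bond to break is C7-C4. A class means here the same pattern of bonds that form, break or change their order, between the same elements; its members are steps of two public data sets, computed anew.

What is the starting molecule? It is one open chain, neutral, with no ring and no formal charge. An amide group, with C7 as its carbonyl carbon, is joined through C7 to the ketone carbon C4. C4 carries its oxygen and a methylene group, and that methylene group is joined to C6. C6 and C5 share a carbon-carbon double bond. Each of them holds one hydrogen, and C5 also carries an amino group. The chain is therefore a keto amide at one end and an enamine at the other.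

Which atoms react? There are four, all of them carbon: C4, C5, C6 and C7. In the reactant, C7 and C4 are neighbours, and so are C5 and C6. The methylene carbon stands between C4 and C6, bears no label, and keeps both of its bonds to carbon.

What happens to the bonds? C7-C4 breaks and C7-C5 forms, so the amide group passes from C4 to C5. C4-C6 forms. C5-C6 drops to a single bond. No bond to hydrogen stands among the changes. At the saddle point the reacting atoms form a ring of four atoms.

What is new in the product? It is an isomer of the reactant with a three-membered ring, a cyclopropanone, made up of C4, C6 and the methylene carbon. C4 is the ring's carbonyl carbon. C6 bears one hydrogen and C5 outside the ring. C5 now bears the amino group, the amide group and one hydrogen.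

The geometries come from B3LYP-D3(BJ)/def2-SVP; the barriers, electronic energies in the gas phase, count from the minimum at the reactant end of the path.

From B3LYP/def2-SVP to B3LYP-D3(BJ)/def2-SVP this step's barrier goes from 81.0 kcal/mol to 79.7 kcal/mol: by -1.3 kcal/mol. For that change the class's median is -0.5 kcal/mol over 256 steps computed alike; eight of ten lie between -1.8 kcal/mol and +0.2 kcal/mol; this step lies inside that span. The class's median move, -0.5 kcal/mol, is small: what counts on a next step of this class computed alike is the allowance: the barrier at B3LYP/def2-SVP with the median added came within 1.3 kcal/mol of the barrier at B3LYP-D3(BJ)/def2-SVP in eight of ten or more of these steps. This step's own sum, 80.5 kcal/mol, misses its barrier at B3LYP-D3(BJ)/def2-SVP by 0.8 kcal/mol: within the allowance; taken as it is, the barrier at B3LYP/def2-SVP misses that at B3LYP-D3(BJ)/def2-SVP by 1.3 kcal/mol; this step is one of the 256 steps counted.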